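`C1CCC(/[CH:9]=[CH:5]\[CH2:7][O:4][C:3]#[N:1])C1>>C1CCC([C@@H:9]([N:1]=[C:3]=[O:4])[CH:5]=[CH2:7])C1`

`Fc1cccc(/[CH:9]=[CH:5]\[CH2:7][O:4][C:3]#[N:1])c1>>Fc1cccc([C@@H:9]([N:1]=[C:3]=[O:4])[CH:5]=[CH2:7])c1`

One class holds both reactions shown: taken from left to right as drawn, either one is a [3,3]-sigmatropic rearrangement of an allylic cyanate or thiocyanate to an isocyanate or isothiocyanate.

The single change between the two structures is the group on C9: a cyclopentyl ring in the cyclopentyl member, a 3-fluorophenyl ring in the 3-fluorophenyl member. On the left-hand side, each member is an allylic cyanate: the methylene carbon C7 carries O4, O4 is bonded to the cyano carbon C3, and C3 is triply bonded to N1, while C5, attached to C7, is joined to C9 by a double bond. On the right-hand side stands an allylic isocyanate, with the isocyanate nitrogen N1 on C9 and a vinyl group made up of C5 and C7. In both reactions N1-C9 forms and O4-C7 breaks. C3-O4 rises to a double bond, and C7-C5 rises to a double bond. C5-C9 drops to a single bond, and N1-C3 drops from a triple to a double bond. The changed group therefore stands directly on an atom whose bonds change: on the alkene carbon C9 on the left-hand side, and on the carbon C9 that bears N1 and C5 on the right-hand side.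

Both reaction energies are defined alike: the difference between the reactant and the product, each at its lowest located minimum, with the left-hand side subtracted; lower means further towards the negative; at 1.0 kcal/mol or less apart, two reaction energies are too close to call; structures are not part of the comparison: reactants and products are those of B3LYP-D3(BJ)/def2-SVP, and so are the harmonic frequencies; the four reaction energies are computed at B3LYP-D3(BJ)/def2-SVP for the gas phase; the zero-point-corrected energy of a molecule is its electronic energy together with what its harmonic vibrations hold at absolute zero.

In electronic energy the cyclopentyl member shows a reaction energy of -30.2 kcal/mol, the 3-fluorophenyl member one of -27.9 kcal/mol; the two differ by 2.3 kcal/mol, with the cyclopentyl member the lower.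

In the zero-point-corrected energy the reaction energy of the cyclopentyl member is -30.1 kcal/mol and that of the 3-fluorophenyl member -28.4 kcal/mol; the difference comes to 1.7 kcal/mol, and the lower value belongs to the cyclopentyl member.

The 3-fluorophenyl member's reaction energy less the cyclopentyl member's equals the energy of an exchange on paper, in which the 3-fluorophenyl member's reaction runs forwards and the cyclopentyl member's backwards.

From electronic energy to the zero-point-corrected energy, +0.1 kcal/mol is the shift of the cyclopentyl member's reaction energy and -0.5 kcal/mol that of the 3-fluorophenyl member's; with its sign, the difference is +2.3 kcal/mol before and +1.7 kcal/mol after the change, 0.6 kcal/mol apart.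

For 205 pairs from 147 reactions of the class, a pair's difference changes by a median of 0.2 kcal/mol, against 0.4 kcal/mol for a reaction energy alone, both as sizes; in eight pairs out of ten the change is 0.4 kcal/mol or less; for the 151 pairs that can be ranked in electronic energy, the ranking in the zero-point-corrected energy is the same in 148, reversed in none and too close to call in 3; this pair is part of that count.

For a pair of the class that was not counted, the difference in electronic energy serves as the estimate in the zero-point-corrected energy, to within 0.4 kcal/mol eight times out of ten; the ranking is kept in 148 of 151 ranked pairs; single reaction energies are shifted at least twice as much, 0.4 kcal/mol against 0.2 kcal/mol in the median; the accuracy of the harmonic treatment is not what these counts test.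

For this pair the rule is off by 0.6 kcal/mol, a miss outside the 0.4 kcal/mol that covers eight pairs in ten; the cyclopentyl member stays the lower member, in electronic energy and in the zero-point-corrected energy.

How often such an estimate holds was counted on some computed cases of the class; for further cases it may hold less often.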